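Look at the labelled atoms in `C/[CH:3]=[CH:9]/C(=[OH+])/[CH:5]=[CH:4]/C(F)(F)F>>C[C@H:3]1[CH+:9]C(O)=[CH:5][C@@H:4]1C(F)(F)F` and at what each of them carries. C3 bears a methyl group and one hydrogen, and C4 bears a trifluoromethyl group and one hydrogen. C9 and C5 each bear one hydrogen, and each is bonded to the same unlabelled central carbon. As drawn, from left to right, this step is a Nazarov cyclisation.

What is the reactant, then? You have a ketone protonated on oxygen: the central carbon holds that oxygen by a double bond, and the oxygen bears one hydrogen and the positive charge. Two alkene arms hang from the central carbon, with C9 and C5 as their inner carbons and C3 and C4 as their outer carbons.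

Which bonds change? Read the labels across the arrow, and you will see that C3 and C4 are apart on the left and bonded on the right. C3-C4 forms. C3-C9 drops to a single bond, and C5-C4 drops to a single bond. Does any bond break outright? None does: the step joins two atoms of one molecule.

And what is new on the right? Follow the chain from C3 through C9, the central carbon and C5 to C4, and you count five carbons, now closed into a five-membered ring by C3-C4. C3 and C4 are drawn as stereocentres. The positive charge now stands on C9, the oxygen is a neutral hydroxyl group, and the central carbon has a double bond to C5.

Gas phase, electronic energies, barriers from the reactant at its lowest located minimum; the geometries come from B3LYP-D3(BJ)/def2-SVP. 23.0 kcal/mol at M06-2X/def2-TZVP, 22.0 kcal/mol at ωB97M-V/def2-TZVP: this step's barrier moves by -1.0 kcal/mol between the two. Its class, 73 steps computed alike, has a median of -0.7 kcal/mol for that change, with eight of ten from -1.6 kcal/mol to -0.3 kcal/mol: this step lies inside that span. A next step of this class computed alike: its barrier at M06-2X/def2-TZVP plus the class's median, give or take 0.9 kcal/mol, is what to expect at ωB97M-V/def2-TZVP: it held in eight of ten or more of these steps. For this step the sum is 22.3 kcal/mol and the barrier at ωB97M-V/def2-TZVP 22.0 kcal/mol: 0.3 kcal/mol apart, within the allowance; with nothing added the two barriers lie 1.0 kcal/mol apart; this step is itself among the 73 steps counted.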